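Which of the two new bonds to the triple bond comes first, the one to boron or the one to chlorine? We put the step on the board: `FC(F)(F)[C:4]#[CH:2].Cl[B:6](c1ccccc1)[Cl:8]>>FC(F)(F)/[C:4](=[CH:2]/[B:6](Cl)c1ccccc1)[Cl:8]`.

The step drawn here, read from left to right, is a haloboration of an alkyne, boron and the halogen adding to one side over four centres.

Partner A is `[CH:2]#[C:4]C(F)(F)F`, which bears C2 and C4, and partner B is `Cl[B:6]([Cl:8])c1ccccc1`, which bears B6 and Cl8.

Let us read the drawing slowly. C2 carries a hydrogen and C4 carries the trifluoromethyl group. B6 holds a phenyl ring and two chlorines, and one of those chlorines is Cl8. Two bonds form, C2-B6 and C4-Cl8, and one breaks, B6-Cl8. The triple bond between C2 and C4 ends as a double bond. On the right of the arrow, boron keeps its phenyl ring and its other chlorine, and Cl8 now stands on C4.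

That leaves several questions open. Does boron reach C2 while Cl8 is still held on B6? Does an intermediate lie along the way? Which partner gives electrons? And what does it cost to bring both partners into shape?

We go to the saddle point and look at the three bonds in question. The optimised structure has lengths of 1.76 Å for C2-B6 and 2.45 Å for C4-Cl8 and 1.94 Å for B6-Cl8 at the transition state. For scale, we take the ends of the path, with a B6-Cl8 distance of 1.76 Å at the reactant end of the path, and then a C2-B6 distance of 1.56 Å at the product end of the path and a C4-Cl8 distance of 1.74 Å.

How far has each bond come on one common scale of progress? By bond order is meant the Wiberg bond order in the IAO basis, by charge the IAO charge, at B3LYP-D3(BJ)/def2-SVP. In the calculation, C2-B6 has made 58% of its change in bond order at the transition state, and C4-Cl8 has made 21% of its change in bond order. For the bond that breaks, B6-Cl8 has made 33% of its change in bond order.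

Now our opening question has its answer: along the path C2-B6 changes before C4-Cl8. As for the two bonds at Cl8, along the path C4-Cl8 and B6-Cl8 change together. The path runs in one stage, and the saddle point is early.

Which way does the electron density go? At the saddle point, partner A has given up 0.22 e of charge at the transition state, and partner B has taken up 0.22 e of charge at the transition state.

Now we turn to the energies. Energies are given in enthalpy at ωB97M-V/def2-TZVP//B3LYP-D3(BJ)/def2-SVP in the gas phase and a barrier is counted from the separated molecules, unless something else is named. For the climb, the calculation gives a 25.4 kcal/mol barrier at ωB97M-V/def2-TZVP//B3LYP-D3(BJ)/def2-SVP in the gas phase, in enthalpy, above the separated molecules.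

What about the price of bending each partner into shape? The 14.0 kcal/mol of electronic energy to distort partner A, the 21.6 kcal/mol of electronic energy to distort partner B and the electronic interaction energy of -13.9 kcal/mol between them add up to the barrier of 21.7 kcal/mol in electronic energy above the separated molecules at B3LYP-D3(BJ)/def2-SVP in the gas phase.

And where does the step end? Next comes a reaction energy of -17.9 kcal/mol at ωB97M-V/def2-TZVP//B3LYP-D3(BJ)/def2-SVP in the gas phase, in enthalpy, between the separate, relaxed molecules of the two sides.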